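`FC(F)(F)/[CH:6]=[CH:9]/[CH:3]=[CH2:5].O=C[CH:8]=[CH2:4]>>O=C[C@H:8]1[CH2:5][CH:3]=[CH:9][C@@H:6](C(F)(F)F)[CH2:4]1`

`CS/[CH:6]=[CH:9]/[CH:3]=[CH2:5].O=C[CH:8]=[CH2:4]>>CS[C@H:6]1[CH:9]=[CH:3][CH2:5][C@@H:8](C=O)[CH2:4]1`

Taken from left to right as drawn, the one reaction is a Diels-Alder reaction and so is the other.

Same in the trifluoromethyl member and the methylthio member: the left-hand side holds two molecules, and one of them is the same aldehyde in both, with its formyl group on C8 of the C8-C4 double bond. The other molecule is a diene, the chain C5-C3-C9-C6, with double bonds at C5-C3 and C9-C6. The right-hand side holds one molecule with a ring of six carbons, running C8, C5, C3, C9, C6, C4 and back to C8. Two bonds form, C5-C8 and C6-C4, and these close the ring. C5-C3, C9-C6 and C8-C4 each drop to a single bond, and C3-C9 rises to a double bond.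

The one change between the members is the group on C6. The trifluoromethyl member has a trifluoromethyl group there, joined to C6 through its carbon. The methylthio member has a methylthio group there, joined to C6 through its sulfur. On the left, C6 is the end of the diene opposite C5, so the group sits directly on an atom whose bonds change. On the right it sits on the ring carbon C6, which carries the new bond to C4 and is joined to C9.

Lower means further towards the negative; at 1.0 kcal/mol or less apart, two reaction energies are too close to call; the same structures, optimised at B3LYP-D3(BJ)/def2-SVP, are used for both kinds of energy, and the harmonic frequencies come from that level; the four reaction energies are computed at B3LYP-D3(BJ)/def2-SVP for the gas phase; both reaction energies are defined alike: the difference between the separate, relaxed molecules of the two sides, with the left-hand side subtracted; free energy is meant at 298.15 K, with each molecule as an ideal gas at 1 atm; both reactions join two molecules into one; the entropy lost with the free motion of two molecules enters only the free energy, with a plus sign.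

The trifluoromethyl member's reaction energy in electronic energy amounts to -46.0 kcal/mol, the methylthio member's to -44.3 kcal/mol: the trifluoromethyl member is lower in reaction energy by 1.7 kcal/mol.

The reaction energies in free energy are -26.9 kcal/mol (the trifluoromethyl member) and -23.2 kcal/mol (the methylthio member): the trifluoromethyl member is lower in reaction energy by 3.7 kcal/mol.

The difference, the methylthio member's reaction energy less the trifluoromethyl member's, is what a formal exchange would cost or give: the methylthio member's reaction forwards together with the trifluoromethyl member's backwards.

As the kind of energy changes, the trifluoromethyl member's reaction energy shifts by +19.1 kcal/mol, the methylthio member's by +21.1 kcal/mol; with its sign, the difference is +1.7 kcal/mol before and +3.7 kcal/mol after the change, 2.0 kcal/mol apart.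

For 3,577 pairs from 3,821 reactions of the class, a reaction energy shifts by 18.9 kcal/mol in the median, a difference by 0.4 kcal/mol (sizes only); eight in ten differences change by 0.8 kcal/mol at most; a lower member is named in electronic energy in 2,301 pairs; in free energy that member stays lower in 2,071, gives way in none, and the call is too close in 230; this pair was itself counted.

For a pair of the class that was not counted, no correction is applied: the difference in electronic energy is taken over in free energy, and eight times out of ten that misses by 0.8 kcal/mol or less; the ranking is kept in 2,071 of 2,301 ranked pairs; one reaction energy alone shifts by 18.9 kcal/mol in the median, at least double the 0.4 kcal/mol of a difference; what is measured is the change of the kind of energy, not the error of the harmonic treatment.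

Held against that rule, this pair's difference changes by 2.0 kcal/mol, outside the rule's 0.8 kcal/mol; in electronic energy as in free energy, the lower reaction energy belongs to the trifluoromethyl member.

How often such an estimate holds was counted on some computed cases of the class; for further cases it may hold less often.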